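Which bonds have to be made here, and which have to be broken? Look at the labels in `Br[C:1]([CH:6]=[CH2:7])=[CH2:9].CC/[CH:3]=[CH:4]/C=O>>CC[C@@H:3]1[CH2:7][CH:6]=[C:1](Br)[CH2:9][C@H:4]1C=O`. The step drawn here, read from left to right, is a Diels-Alder reaction. Two bonds form, C7-C3 and C9-C4, and you will find none that breaks outright. What are the two molecules? The first is a butadiene with its carbons in the row C9, C1, C6, C7: C9 and C7 are methylene ends, C6 bears one hydrogen, and C1 bears a bromine atom. The second is a five-carbon aldehyde with one carbon-carbon double bond, C3-C4, drawn trans: C3 bears an ethyl group and one hydrogen, and C4 bears the formyl group and one hydrogen. And what becomes of the double bonds you started with? C7-C6 drops to a single bond, C1-C9 drops to a single bond, and C3-C4 drops to a single bond, while C6-C1 rises to a double bond. The product has a new six-membered ring in which C1 bears the bromine atom, C3 the ethyl group and C4 the formyl group, and C3 and C4 are now stereocentres. In the calculation, the transition state is exo, with the formyl group's carbonyl s-cis to the C3-C4 double bond, and the reacting atoms form a ring of six atoms.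

The two barriers told here count from the separated molecules; in this class two molecules meet at the saddle point; all at B3LYP-D3(BJ)/def2-SVP, geometries and harmonic frequencies too, as ideal gases at 298.15 K and 1 atm each. From electronic to Gibbs free energy a barrier adds three changes: zero-point energy, thermal enthalpy, and entropy times minus the temperature. In free energy the barrier of this step reads 27.3 kcal/mol, in electronic energy 12.1 kcal/mol: they differ by the correction, +15.2 kcal/mol. At the saddle point the two partners travel and tumble as one body; the free motion that is lost shows in the entropy term, +14.0 kcal/mol by itself. 3,917 of this class's steps give a median correction of +15.0 kcal/mol; their middle four fifths span +14.2 kcal/mol to +15.8 kcal/mol; the step told here lies inside that range. With only the electronic barrier of a further step in hand: add 15.0 kcal/mol, keep 0.8 kcal/mol as margin; at least four of five counted steps lay inside. For this step the sum is 27.1 kcal/mol, the computed barrier 27.3 kcal/mol: a gap of 0.2 kcal/mol, inside the margin.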